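The reacting carbons of `COC(=O)C1=C(C(F)(F)F)[C@H:9]2[N:3]=[N:6][C@:5]1(C)[N:1]=[N:2]2>>COC(=O)c1c(C(F)(F)F)[cH:9][n:3][n:6][c:5]1C.[N:2]#[N:1]` are the two bridgeheads of the reactant: C5 bears a methyl group and C9 a hydrogen. Next to C5 stands a ring carbon carrying the methyl ester, and next to C9 a ring carbon carrying the trifluoromethyl group; a double bond joins these two ring carbons. As drawn, from left to right, this step is a retro-Diels-Alder loss of dinitrogen from the bicyclic adduct of an azine and an alkyne. Three two-atom bridges link C5 and C9. One is that carbon-carbon double bond. The second runs from C5 through N1 and N2 to C9, with a double bond between N1 and N2. The third runs from C5 through N6 and N3 to C9, with a double bond between N3 and N6. Any two of the bridges close a six-membered ring. Two bonds break in the step, C5-N1 and N2-C9, and these are the two bonds that hold the bridge of N1 and N2 to the rest of the molecule. That bridge departs as dinitrogen, and N1-N2 rises to a triple bond. What remains is a pyridazine: C5-N6 and C9-N3 rise to double bonds, and N3-N6 drops to a single bond. C5 now has the methyl group, N6 and the ester-bearing carbon as its three neighbours; C9 has the hydrogen, N3 and the carbon with the trifluoromethyl group. The two barriers are taken from the reactant at its lowest located minimum; one level serves throughout, B3LYP-D3(BJ)/def2-SVP, for geometries and harmonic frequencies too; free energies are for an ideal gas at 1 atm, 298.15 K; in this class one molecule passes through the saddle point. Zero-point energy, thermal enthalpy and entropy all change on the way up; the first two changes, and minus the temperature times the third, make the electronic barrier a free energy of activation. This step has an electronic barrier of 1.0 kcal/mol; in free energy it stands at 0.3 kcal/mol: a correction of -0.7 kcal/mol. The median of the corrections over 53 counted steps of this class is -0.8 kcal/mol; between -1.0 kcal/mol and -0.7 kcal/mol lie four of five; the step told here lies at the upper end of that range. The electronic barrier of a further step, lowered by 0.8 kcal/mol, estimates the barrier in free energy; the margin, 0.2 kcal/mol, was enough for at least four in five counted steps. Here: 0.2 kcal/mol with the median correction, 0.3 kcal/mol by the calculation: 0.1 kcal/mol apart, inside the margin.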